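`COc1cc2c(c(OC)c1OC)[C:2](=[O:4])[C@@H](C)C2.[RuH2:5]<-1<-2(<-[P](C)(C)CC[NH:3]2CC[P]1(C)C)<-[C-]#[O+]`

A: Both sides keep the fused ring frame with its methoxy groups and its methyl group, and Ru5 keeps its pincer and a second hydride beside H5. `COc1cc2c(c(OC)c1OC)[C:2](=[O:4])[C@@H](C)C2.[RuH2:5]<-1<-2(<-[P](C)(C)CC[NH:3]2CC[P]1(C)C)<-[C-]#[O+]>>COc1cc2c(c(OC)c1OC)[C@@H:2]([O-:4])[C@@H](C)C2.[RuH+:5]<-1<-2(<-[C-]#[O+])<-[P](CC[NH:3]1CC[P]2(C)C)(C)C`

B: OrbMol v2 (a neural network potential) provided the energies and structures.

A: On the organic partner, the ketone carbon C2 is bonded to O4, to the aromatic ring and to the carbon that bears the methyl group. On the metal partner, H3 sits on the amine nitrogen N3.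

B: What happens here is the shift of a hydride from a pincer complex of ruthenium to a carbonyl group, as far as the ion pair.

A: The ligands on Ru5 at the start include carbon monoxide and an amine pincer with two dimethylphosphino arms. As drawn, C2-H5 forms, and Ru5-H5 breaks.

B: The drawing gives an alkoxide at O4 and a positive charge on Ru5. Do the partners begin apart or together?

A: At the start the two drawn molecules form one complex.

B: Which distances can we give for the three points?

A: No bond lengths are given for the start and the end, as too few were checked.

B: Then take the saddle point. Where is H5, between Ru5 and C2?

A: C2-H5 is 1.57 Å at the transition state. Ru5-H5 is 1.74 Å at the transition state. At the saddle point the angle Ru5-H5-C2 comes to 143°. At the saddle point O4-C2 is 1.25 Å.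

B: And what is H3 doing meanwhile, with the pincer amine still on the metal?

A: N3-H3 measures 1.03 Å in the transition state. At the transition state O4···H3 stands at 1.99 Å. The angle N3-H3-O4 is 148° at the saddle point. Ru5-N3 comes to 2.19 Å at the transition state.

B: Where do H3 and H5 finish, and do the ions part?

A: At the end H3 is still on N3 and holds O4, and the two ions lie together as a pair. The drawing omits it, but at the end H5 is still held by Ru5 as well.

B: What stands behind the energies?

A: OrbMol v2 imitates ωB97M-V/def2-TZVPD; a small network taught at that level on similar steps corrected the electronic energies.

B: Which reference do the figures take?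

A: Barriers count from the starting form, as gas-phase electronic energy.

B: The forward step takes a climb of 7.4 kcal/mol to the saddle point.

A: One conformer and arrangement of the partners was followed, and a lower one may exist.

B: The ion pair then faces a return barrier of 1.1 kcal/mol.

A: The second minimum sits 6.3 kcal/mol above the first. In one direction, forward or back, the barrier is near the method's error. Zero-point energy is left out of the electronic energies, while a hydrogen moves in this step.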